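`C[C@H:3]1[CH:4]=[C:5](C2CCC2)[CH2:8][S:2]1(=O)=O>>C/[CH:3]=[CH:4]/[C:5](C1CCC1)=[CH2:8].O=[S:2]=O`

`CC(=O)O[C:5]1=[CH:4][C@H:3](C)[S:2](=O)(=O)[CH2:8]1>>CC(=O)O[C:5](/[CH:4]=[CH:3]/C)=[CH2:8].O=[S:2]=O`

The pair shown is made of two reactions of a single class: from left to right as drawn, a cheletropic loss of sulfur dioxide from a 3-sulfolene to a diene each time.

The single change between the two structures is the group on C5: a cyclobutyl ring in the cyclobutyl member, an acetoxy group in the acetoxy member. The left-hand side of each reaction is one molecule, a five-membered ring of four carbons and one sulfur, with two oxygens on the sulfur. The right-hand side is two molecules, an open-chain diene and sulfur dioxide. In both members C3-S2 and C8-S2 break, so the ring is gone and the sulfur stands apart from the carbon chain, still carrying its two oxygens. C3-C4 rises to a double bond, C5-C8 rises to a double bond, and C4-C5 drops to a single bond. Between the labelled atoms, no new pair is joined. The varied group is bonded to C5 on both sides, so it sits on an atom whose bonds change. C5 itself has no bond to S2, and its neighbour C8 has one on the left-hand side alone. The cyclobutyl member joins the group to C5 through a ring carbon, the acetoxy member through the single-bonded oxygen of the acetoxy group.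

Either member's reaction energy is a difference between the separate, relaxed molecules of the two sides: right-hand side less left-hand side; the reaction energies compared are electronic ones, for the gas phase; reactants and products keep the structures optimised at B3LYP-D3(BJ)/def2-SVP, at whichever level their energy is computed; lower means more negative or less positive, and a lower member is named only where the two differ by more than 1.0 kcal/mol. The reaction energies at M06-2X/def2-TZVP are 17.9 kcal/mol (the cyclobutyl member) and 16.1 kcal/mol (the acetoxy member): a difference of 1.8 kcal/mol, and the acetoxy member lies lower. At ωB97M-V/def2-TZVP the reaction energy of the cyclobutyl member is 18.8 kcal/mol and that of the acetoxy member 17.0 kcal/mol; the two differ by 1.8 kcal/mol, with the acetoxy member the lower. The difference, the acetoxy member's reaction energy less the cyclobutyl member's, is itself a reaction energy: that of a formal exchange, the acetoxy member's reaction run forwards and the cyclobutyl member's run backwards. The step from M06-2X/def2-TZVP to ωB97M-V/def2-TZVP changes the reaction energy of the cyclobutyl member by +0.9 kcal/mol and that of the acetoxy member by +0.9 kcal/mol; the difference is -1.8 kcal/mol both times: unchanged to the tenth. From 293 reactions of this class 397 pairs were formed and counted: signs aside, the median is 0.9 kcal/mol for a reaction energy's shift and 0.2 kcal/mol for a difference's change, and 0.5 kcal/mol bounds the change in eight pairs out of ten; 300 pairs can be ranked at M06-2X/def2-TZVP, and at ωB97M-V/def2-TZVP the ranking is unchanged in 285, reversed in none and lost, as too close, in 15; that count includes this pair. For a pair of the class that was not counted, no correction is applied: the difference at M06-2X/def2-TZVP is taken over at ωB97M-V/def2-TZVP, and eight times out of ten that misses by 0.5 kcal/mol or less; in 285 of the 300 ranked pairs the lower member stays the same; for a single reaction energy the median shift is 0.9 kcal/mol, two times the difference's 0.2 kcal/mol or more; what is measured is the change of level, not the error of either level. In this pair the difference is the same to the tenth at both settings, within the rule's 0.5 kcal/mol; the acetoxy member stays the lower member, at M06-2X/def2-TZVP and at ωB97M-V/def2-TZVP.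

How often such an estimate holds was counted on some computed cases of the class; for further cases it may hold less often.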